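The bonds at issue in `CCO/[C:5]([C:7](CC)=[O:2])=[C:3](\C)[O:1][C:6](C)=O>>CCO/[C:5](=[C:7](\CC)[O:2][C:6](C)=O)[C:3](C)=[O:1]` are O2-C6, which forms, and O1-C6, which breaks. As drawn, from left to right, this step is a 1,5-shift of an acyl group between the two oxygens of an enol ester of a 1,3-dicarbonyl compound. The reactant has a carbon-carbon double bond between C3 and C5. C3 carries a methyl group and the oxygen O1, and O1 is bonded to the acyl carbon C6. C6 in turn bears a methyl group and a carbonyl oxygen that has no label. C5, the other carbon of the double bond, carries an ethoxy group through an oxygen of its own, and its remaining bond runs to C7. C7 is a ketone carbon: it bears an ethyl group and is doubly bonded to O2.

The reactant therefore offers two oxygens to C6. O1 is the ester oxygen, bonded to C6 in the drawing, and O2 is the ketone oxygen, unbonded to C6 in the drawing. Each of them is linked through one carbon to C5. The five atoms O1, C3, C5, C7 and O2 make up a chain, and C6 moves from one end of this chain to the other.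

Along the chain, the bonding changes at every link. C7-C5 rises to a double bond, and C3-O1 rises to a double bond. O2-C7 drops to a single bond, and C5-C3 drops to a single bond. In the product, C7 is the enol carbon, carrying its ethyl group and the ester oxygen O2, which now bears the acyl group. C3 has become the ketone carbon, carrying its methyl group and doubly bonded to O1. C5 keeps its ethoxy group throughout, at the middle of the chain.

Reactant and product are isomers, and each is an enol ester with a ketone attached to C5. As drawn, the ends of the chain differ in one respect: C3 bears a methyl group and C7 an ethyl group. The ketone of the reactant therefore carries the ethyl group, and the ketone of the product carries the methyl group.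

At B3LYP-D3(BJ)/def2-SVP in the gas phase: electronic energies, counted from the minimum at the reactant end of the path; a bond's progress is the share made of its change in Wiberg bond order between the path's two ends. The barrier comes to 13.9 kcal/mol, the reaction energy to 0.0 kcal/mol. The saddle point in numbers: O2-C6 1.72 Å (bond order 0.49) and O1-C6 1.71 Å (bond order 0.50). 49%: so far, on the mean, the two forming and breaking bonds have come at the saddle point; over 73 steps of the class, computed alike, the median is 50%, and the middle eight tenths run from 49% to 51%: this step lies at the lower edge of that span, within a point of its end. These steps split at their median reaction energy, +0.3 kcal/mol: the half with the lower reaction energies has its saddle points at a median of 50%, the other half at 51%: within a point of each other: in this class the two halves do not part; this step is of the half with the lower reaction energies. Beside two other classes computed alike, from the most downhill on, each with its median reaction energy and the median of how far the bonds have come at its saddle points: a 1,3-dipolar cycloaddition of an azomethine ylide to an alkene, 258 steps: -43.0 kcal/mol, 27%; a 4 pi electrocyclic ring closure of a pentadienyl cation, 43 steps: -19.5 kcal/mol, 29%; this step's class, 73 steps: +0.3 kcal/mol, 50%. Eight of ten or more of the steps of this step's class keep within one point of its median; allow for as much on a next step of the class.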